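Question: which bonds change when a chain of three nitrogen atoms meets a diene, and what barrier does the calculation give for that step?

Answer: In `C/[N:8]=[N+:9](\C)[N-:1]C(=O)C(F)(F)F` the chain N8, N9, N1 carries a methyl group on N8, a second methyl group on N9 and a trifluoroacetyl group on N1, with the carbonyl carbon bonded directly to N1. N8 and N9 share a double bond, N9 bears the formal plus charge and N1 bears the formal minus charge. In the diene `C=CC[CH:7]=[CH2:6]`, C6 is a methylene end and C7 carries an allyl group. One methylene group separates the two double bonds of the diene, and the double bond between C7 and C6 is the one that reacts. The reaction as drawn is `C/[N:8]=[N+:9](\C)[N-:1]C(=O)C(F)(F)F.C=CC[CH:7]=[CH2:6]>>C=CC[C@@H:7]1[N:8](C)[N:9](C)[N:1](C(=O)C(F)(F)F)[CH2:6]1`.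

Reading the product atom by atom, N8 is now bonded to C7, the carbon with the allyl group, and N1 is bonded to the methylene end C6. N8-C7 forms and N1-C6 forms in the same step, so the two ends of the nitrogen chain span the two carbons of one double bond. The product holds a five-membered ring that runs C7, N8, N9, N1, C6 and back to C7. N8-N9 drops to a single bond, and C7-C6 drops to a single bond. The formal charges on N9 and N1 are gone in the product, where each of the three nitrogen atoms has three single bonds. The methyl groups stay on N8 and N9, and the trifluoroacetyl group stays on N1. The allyl group keeps its double bond and takes no part in the change. C7 is a stereocentre in the product, bearing the allyl group, a hydrogen, N8 and C6. The saddle point of this step has the endo shape.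

How high is the barrier to this step?

No structure was relaxed in a solvent: each number there rests on single points at the gas-phase geometries and is set against the gas phase; energies are electronic, at B3LYP-D3(BJ)/def2-SVP, the barrier counted from the complex of the two partners; 0.5 kcal/mol or less counts as about the same. The calculation assigns the step a barrier of 16.4 kcal/mol in the gas phase. In acetonitrile the conductor-like model raises the barrier by 2.2 kcal/mol and SMD raises it by 2.6 kcal/mol. In toluene the conductor-like model raises the barrier by 1.2 kcal/mol and SMD raises it by 1.1 kcal/mol. In the conductor-like model the barrier comes out 1.0 kcal/mol higher in acetonitrile than in toluene. The charges are IAO charges. The labelled atoms are, as drawn, N8, N9 and N1 of the nitrogen chain and C7 and C6 of the reacting double bond; at them N8-C7 and N1-C6 form, and N8-N9 and C7-C6 each drop to a single bond. At the transition state the labelled atoms bear 0.33 e less charge, signs aside, than at the reactant end of the path. In every 100 steps computed alike whose labelled atoms bear over 0.10 e less charge, signs aside, at the transition state, acetonitrile in the conductor-like model lowers the barrier in 31, raises it in 34 and leaves it about the same in 35: this step belongs to the 34 with the higher barrier; in SMD acetonitrile raises this step's barrier.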